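Look at what sits on the reacting atoms in `C=C[N:7]=[N+:8]=[N-:2].CCOC[C:5]#[CH:4]>>C=C[n:7]1[n:8][n:2][c:5](COCC)[cH:4]1`. In the azide chain, N7 carries a vinyl group, N2 is the terminal nitrogen, and N8 stands between them. On the alkyne, C4 carries one hydrogen and C5 carries the ethoxymethyl chain. Which bonds have to form? N7-C4 forms, and N2-C5 forms. The drawn product holds a ring of five atoms. The step drawn here, read from left to right, is a 1,3-dipolar cycloaddition of an azide to an alkyne.

Now, how high is the barrier of this step? And when you quote that barrier, what exactly are you quoting? From which starting point do you count, how does the number respond to the level of theory, and what does the medium do to it? Let us take these questions in turn. Throughout, energies are given in electronic energy at ωB97M-V/def2-TZVP//B3LYP-D3(BJ)/def2-SVP in the gas phase and a barrier is counted from the separated molecules, unless something else is named. For this step the calculation gives a 20.4 kcal/mol barrier above the separated molecules, in electronic energy at ωB97M-V/def2-TZVP//B3LYP-D3(BJ)/def2-SVP in the gas phase.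

From where do you count? You can take the two molecules apart, or you can take the complex that they form at the reactant end of the path. Start from that complex and you get a 23.0 kcal/mol barrier above the complex of the two partners, in electronic energy at ωB97M-V/def2-TZVP//B3LYP-D3(BJ)/def2-SVP in the gas phase. How far apart do these two starting points lie? Counted from the complex of the two partners the barrier in electronic energy at B3LYP-D3(BJ)/def2-SVP in the gas phase is 4.4 kcal/mol higher than counted from the separated molecules. The depth of the complex is no sharp number here: in a double-zeta basis close partners borrow each other's basis functions, and that lowers both the complex and the transition state by a few kcal/mol against the separated molecules.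

Now turn to the level of theory. What happens when you keep the structures and change the method? Side by side, keeping the structures of the saddle point and of the minima on both sides as B3LYP-D3(BJ)/def2-SVP gave them, the barrier in electronic energy above the separated molecules in the gas phase is 13.8 kcal/mol at B3LYP-D3(BJ)/def2-SVP, 20.4 kcal/mol at M06-2X/6-311+G(d,p), 18.1 kcal/mol at ωB97X-D/def2-SVP and 20.4 kcal/mol at ωB97M-V/def2-TZVP. How large is each shift against the level that produced the geometry? With B3LYP-D3(BJ)/def2-SVP as the reference, M06-2X/6-311+G(d,p)//B3LYP-D3(BJ)/def2-SVP gives a barrier, counted from the separated molecules, that is 6.6 kcal/mol higher, in electronic energy in the gas phase. Next to that, with B3LYP-D3(BJ)/def2-SVP as the reference, ωB97X-D/def2-SVP//B3LYP-D3(BJ)/def2-SVP gives a barrier, counted from the separated molecules, that is 4.3 kcal/mol higher, in electronic energy in the gas phase.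

Last comes the medium. Going from the gas phase to a conductor-like polarizable continuum model of acetonitrile at B3LYP-D3(BJ)/def2-SVP, in electronic energy, raises the barrier, counted from the separated molecules, by 1.6 kcal/mol. Then, going from the gas phase to the SMD (solvation model based on density) continuum model of acetonitrile at B3LYP-D3(BJ)/def2-SVP, in electronic energy, moves the barrier, counted from the separated molecules, by 0.2 kcal/mol: the two values count as about the same. Now take the other solvent: going from the gas phase to a conductor-like polarizable continuum model of toluene at B3LYP-D3(BJ)/def2-SVP, in electronic energy, moves the barrier, counted from the separated molecules, by 0.9 kcal/mol: the two values count as about the same. With its second model, going from the gas phase to the SMD (solvation model based on density) continuum model of toluene at B3LYP-D3(BJ)/def2-SVP, in electronic energy, moves the barrier, counted from the separated molecules, by 0.5 kcal/mol: the two values count as about the same.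

Where does the step lead? The path ends at the ring. The step has a reaction energy of -67.8 kcal/mol between the minima at the two ends of the path, in electronic energy at B3LYP-D3(BJ)/def2-SVP in the gas phase. It also has a reaction energy of -69.4 kcal/mol between the minima at the two ends of the path, in electronic energy at ωB97M-V/def2-TZVP//B3LYP-D3(BJ)/def2-SVP in the gas phase.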